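`C[C:9]1=[CH:7][C@@H:1](F)[O:5]1>>C[C:9](/[CH:7]=[CH:1]\F)=[O:5]`

`CC(C)(C)[C@H:1]1[CH:7]=[C:9](C)[O:5]1>>CC(C)(C)/[CH:1]=[CH:7]\[C:9](C)=[O:5]`

Each of the two reactions drawn here, read from left to right, is a four-electron ring opening of a 2H-oxete.

One group separates the two structures: the fluoro member bears a fluorine atom on C1 where the tert-butyl member bears a tert-butyl group, and every other atom of the two reactants is alike as drawn. Each reactant is a four-membered ring of three carbons and one oxygen, holding one carbon-carbon double bond. The ring runs through O5-C1, O5-C9, C9-C7 and C7-C1, with the double bond between C9 and C7; C9 carries a methyl group, and C1 carries one hydrogen beside the changed group. In both members O5-C1 breaks, so the changed group stands directly on one end of the breaking bond. No new bond forms between separate atoms. O5-C9 rises to a double bond, C9-C7 drops to a single bond, and C7-C1 rises to a double bond. Each product is an open-chain methyl ketone with the changed group on the alkene carbon C1, drawn cis to C9.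

Either member's barrier starts from the reactant at its lowest located minimum; gaps of 1.0 kcal/mol or less are left uncalled; the numbers compared are electronic energies in the gas phase; each structure is the one optimised at B3LYP-D3(BJ)/def2-SVP, whatever the level of its energy.

At B3LYP/def2-SVP the barrier is 31.2 kcal/mol for the fluoro member and 29.5 kcal/mol for the tert-butyl member; between the two lies a gap of 1.7 kcal/mol, the tert-butyl member being the lower.

The fluoro member's barrier stands at 30.7 kcal/mol and the tert-butyl member's at 28.5 kcal/mol at B3LYP-D3(BJ)/def2-SVP, a gap of 2.2 kcal/mol with the tert-butyl member as the lower.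

The change from B3LYP/def2-SVP to B3LYP-D3(BJ)/def2-SVP moves the fluoro member's barrier by -0.5 kcal/mol and the tert-butyl member's by -1.0 kcal/mol; the gap, the tert-butyl member's barrier less the fluoro member's, goes from -1.7 kcal/mol to -2.2 kcal/mol: a move of 0.5 kcal/mol.

Over 368 counted pairs, made of 264 reactions of this class, a single barrier moves by a median of 0.5 kcal/mol, the gap of a pair by a median of 0.2 kcal/mol, signs left aside; eight of ten gaps keep within 0.4 kcal/mol; of the 294 pairs whose gap is called at B3LYP/def2-SVP, the order is kept at B3LYP-D3(BJ)/def2-SVP by 290, turned round by none and too close to call for 4; this pair is one of those counted.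

If a further pair of this class is in question, the gap at B3LYP/def2-SVP carries over to B3LYP-D3(BJ)/def2-SVP as it is, within 0.4 kcal/mol in eight cases of ten; a single barrier is another matter: its median move, 0.5 kcal/mol, is at least twice the gap's, 0.2 kcal/mol; these numbers leave aside how near either level comes to the truth.

Worked on this pair: a move of 0.5 kcal/mol, beyond the 0.4 kcal/mol that eight of ten keep; the order of the two holds, with the tert-butyl member the lower at B3LYP/def2-SVP as at B3LYP-D3(BJ)/def2-SVP.

How often such an estimate holds was counted on some computed cases of the class; for further cases it may hold less often.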